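The step as drawn: `O=[S:4]1(=O)[CH2:9][CH:3]=[CH:1][CH:10]=[C:5](Br)[CH2:7]1>>O=[S:4]=O.Br[C:5](/[CH:10]=[CH:1]\[CH:3]=[CH2:9])=[CH2:7]`. S4 carries two oxygens and is bonded to two methylene groups, C9 and C7. The ring as drawn has seven members. The bromine sits on C5, the carbon next to C7, while the neighbour of C9 on the other side is C3, a plain ring carbon bearing one hydrogen.

Which bonds must change? C9-S4 breaks and C7-S4 breaks, and sulfur leaves with its two oxygens. In the carbon chain that stays behind, C9-C3 rises to a double bond, C1-C10 rises to a double bond and C5-C7 rises to a double bond. C3-C1 drops to a single bond, and C10-C5 drops to a single bond.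

The step drawn here, read from left to right, is a cheletropic loss of sulfur dioxide from a 2,7-dihydrothiepine 1,1-dioxide to a hexa-1,3,5-triene whose middle double bond is cis along the chain.

The saddle point and the minima on both sides were optimised at B3LYP-D3(BJ)/def2-SVP, and every other level named below is a single point on those geometries. How high is the saddle point above the ring, what does the whole step cost, and how far do these numbers differ from level to level?

What follows is electronic energy at B3LYP-D3(BJ)/def2-SVP in the gas phase wherever nothing else is named, with each barrier counted from the reactant at its lowest located minimum. The ring reaches the saddle point over a barrier in electronic energy above the reactant at its lowest located minimum at B3LYP-D3(BJ)/def2-SVP in the gas phase that comes to 19.6 kcal/mol. For the whole step the calculation finds a reaction energy of 13.2 kcal/mol in electronic energy between the separate, relaxed molecules of the two sides at B3LYP-D3(BJ)/def2-SVP in the gas phase.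

What does a second basis set give under the same functional? The saddle point now stands behind a barrier in electronic energy above the reactant at its lowest located minimum at B3LYP-D3(BJ)/6-31G(d)//B3LYP-D3(BJ)/def2-SVP in the gas phase that comes to 21.9 kcal/mol. The whole step comes out with a reaction energy of 15.8 kcal/mol in electronic energy between the separate, relaxed molecules of the two sides at B3LYP-D3(BJ)/6-31G(d)//B3LYP-D3(BJ)/def2-SVP in the gas phase. In electronic energy in the gas phase, the change from B3LYP-D3(BJ)/def2-SVP to B3LYP-D3(BJ)/6-31G(d)//B3LYP-D3(BJ)/def2-SVP raises the barrier, counted from the reactant at its lowest located minimum, by 2.3 kcal/mol.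

Three levels remain, each with a functional of its own, all three on one basis set. What does the first of them give? The climb to the saddle point is a barrier in electronic energy above the reactant at its lowest located minimum at PBE0-D3(BJ)/def2-TZVP//B3LYP-D3(BJ)/def2-SVP in the gas phase that comes to 33.1 kcal/mol. The whole step carries a reaction energy of 28.3 kcal/mol in electronic energy between the separate, relaxed molecules of the two sides at PBE0-D3(BJ)/def2-TZVP//B3LYP-D3(BJ)/def2-SVP in the gas phase. In electronic energy in the gas phase, the change from B3LYP-D3(BJ)/def2-SVP to PBE0-D3(BJ)/def2-TZVP//B3LYP-D3(BJ)/def2-SVP raises the barrier, counted from the reactant at its lowest located minimum, by 13.5 kcal/mol.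

And the next one? Its single point yields a barrier in electronic energy above the reactant at its lowest located minimum at M06-2X/def2-TZVP//B3LYP-D3(BJ)/def2-SVP in the gas phase that comes to 33.5 kcal/mol. For the whole step it yields a reaction energy of 20.4 kcal/mol in electronic energy between the separate, relaxed molecules of the two sides at M06-2X/def2-TZVP//B3LYP-D3(BJ)/def2-SVP in the gas phase. In electronic energy in the gas phase, the change from B3LYP-D3(BJ)/def2-SVP to M06-2X/def2-TZVP//B3LYP-D3(BJ)/def2-SVP raises the barrier, counted from the reactant at its lowest located minimum, by 13.9 kcal/mol.

What remains for the last level? The climb now comes out as a barrier in electronic energy above the reactant at its lowest located minimum at ωB97M-V/def2-TZVP//B3LYP-D3(BJ)/def2-SVP in the gas phase that comes to 36.2 kcal/mol. The whole step stands at a reaction energy of 20.2 kcal/mol in electronic energy between the separate, relaxed molecules of the two sides at ωB97M-V/def2-TZVP//B3LYP-D3(BJ)/def2-SVP in the gas phase. In electronic energy in the gas phase, the change from B3LYP-D3(BJ)/def2-SVP to ωB97M-V/def2-TZVP//B3LYP-D3(BJ)/def2-SVP raises the barrier, counted from the reactant at its lowest located minimum, by 16.6 kcal/mol.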